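Note to self, groups at the reacting atoms straight off the drawing: `C[C:8](C#N)=[N+:3]=[N-:7].N#C[C:2]#[CH:4]>>C[C@@:8]1(C#N)[N:3]=[N:7][C:2](C#N)=[CH:4]1`. On the left, C8 carries a methyl group and a cyano group, C2 of the partner carries a cyano group, and its neighbour C4 carries one hydrogen.

As drawn, from left to right, this step is a 1,3-dipolar cycloaddition of a diazo compound to an alkyne.

The diazo compound has a three-atom chain, C8, N3 and N7, with a formal plus charge on N3 and a formal minus charge on the end atom N7. C8 has no hydrogen on it. In the alkyne, C4 is the terminal carbon, triple-bonded to C2, and C2 is joined to the carbon of the cyano group. Neither cyano group has a bond on the list of changes, and neither has the methyl group.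

Two bonds form: C8-C4 and N7-C2. Each end of the three-atom chain picks up one alkyne carbon, C8 taking the terminal C4 and N7 taking C2, the carbon with the cyano group. The opposite pairing, C8 with C2 and N7 with C4, is not what is drawn. C8-N3 drops to a single bond. C4-C2 drops to a double bond. N3-N7 is drawn double on both sides of the arrow. Nothing is drawn as breaking, and every atom of both molecules ends up in the one product.

The product is a five-membered ring of C8, N3, N7, C2 and C4, with double bonds between the two nitrogens and between C2 and C4, and no formal charges. C8 now bears four different substituents (methyl, cyano, N3 and C4) and is drawn with one specific configuration.

B3LYP-D3(BJ)/def2-SVP for energies, geometries and harmonic frequencies alike, ideal gases at 298.15 K and 1 atm each; in this class two molecules meet at the saddle point, and barriers count from the separated molecules. From electronic to Gibbs free energy a barrier adds three changes: zero-point energy, thermal enthalpy, and entropy times minus the temperature. This reaction's barrier: 11.4 kcal/mol in electronic energy, 23.2 kcal/mol in free energy; the correction is +11.8 kcal/mol. Two molecules become one unit at the saddle point, so free motion turns into vibration: the entropy term alone comes to +11.9 kcal/mol. 227 reactions of the class are counted: their median correction is +12.8 kcal/mol, and four of five run from +11.6 kcal/mol to +14.4 kcal/mol; here it lies inside that range. Among these reactions a correction of +12.8 kcal/mol brought the electronic barrier to the one in free energy, within a margin of 1.6 kcal/mol, in at least four cases in five. This reaction's own sum, 24.2 kcal/mol, misses the computed 23.2 kcal/mol by 1.0 kcal/mol: inside the margin.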